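The reaction as drawn is `C=C[C:7]#[N+:6][O-:1].CC/[CH:9]=[N:8]/C>>C=C[C:7]1=[N:6][O:1][C@@H:9](CC)[N:8]1C`. In the nitrile oxide on the left, C7 carries a vinyl group and is triply bonded to N6, and N6 carries O1; the formal positive charge stands on N6 and the negative charge on O1. In the imine, C9 bears an ethyl group and one hydrogen, while N8 bears a methyl group. The step drawn here, read from left to right, is a 1,3-dipolar cycloaddition of a nitrile oxide to an imine. Reading across the arrow, C7-N8 and O1-C9 are the two new bonds, and they close a ring of five atoms in the drawn product. N8-C9, drawn double on the left, drops to a single bond, and C7-N6 is drawn triple on the left and double on the right. The vinyl, ethyl and methyl groups all stay on their atoms, and the product carries no formal charges.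

The saddle point and the minima on both sides were optimised at B3LYP-D3(BJ)/def2-SVP in gas phase, and every other level discussed here is a single point on those structures. At the saddle point the reacting atoms form a ring of five atoms. The structures name the bonds and leave the energies open. How high is this saddle point, how much energy separates the two sides of the step, and how far do these numbers differ from one level to the next?

Unless something else is named, barriers are counted from the separated molecules and given in electronic energy, in the gas phase, at B3LYP-D3(BJ)/def2-SVP. The calculation arrives at a barrier of 5.6 kcal/mol in electronic energy above the separated molecules at B3LYP-D3(BJ)/def2-SVP in the gas phase. For the two sides of the step, it yields a -39.4 kcal/mol reaction energy in electronic energy between the separate, relaxed molecules of the two sides at B3LYP-D3(BJ)/def2-SVP in the gas phase.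

Next comes a change of basis set alone. The single points on these structures give a barrier of 4.4 kcal/mol in electronic energy above the separated molecules at B3LYP-D3(BJ)/6-31G(d)//B3LYP-D3(BJ)/def2-SVP in the gas phase. Set against B3LYP-D3(BJ)/def2-SVP, B3LYP-D3(BJ)/6-31G(d)//B3LYP-D3(BJ)/def2-SVP lowers the barrier, counted from the separated molecules, by 1.2 kcal/mol; both barriers are in electronic energy in the gas phase. The two sides of the step are separated by a -41.3 kcal/mol reaction energy in electronic energy between the separate, relaxed molecules of the two sides at B3LYP-D3(BJ)/6-31G(d)//B3LYP-D3(BJ)/def2-SVP in the gas phase.

Then comes a change of functional alone. Single points on the same structures complete the set. Here the saddle point comes out with a barrier of 9.1 kcal/mol in electronic energy above the separated molecules at ωB97X-D/def2-SVP//B3LYP-D3(BJ)/def2-SVP in the gas phase. Set against B3LYP-D3(BJ)/def2-SVP, ωB97X-D/def2-SVP//B3LYP-D3(BJ)/def2-SVP raises the barrier, counted from the separated molecules, by 3.5 kcal/mol; both barriers are in electronic energy in the gas phase. Between the two sides of the step stands a -45.8 kcal/mol reaction energy in electronic energy between the separate, relaxed molecules of the two sides at ωB97X-D/def2-SVP//B3LYP-D3(BJ)/def2-SVP in the gas phase.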